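Student: How do I work out, from the drawn structures alone, which bonds change in this step and what the saddle point looks like?

Read the groups around the reacting atoms. The reactant is `C[C:6]1(C)NC(=O)[CH:4]([CH3:9])[C:1]1=O`, a five-membered ring. C1 is a ketone carbon in that ring, and it sits between C6 and C4. C6 carries two methyl groups and is bonded to the ring nitrogen. C4 carries the hydrogen H4 and the methyl carbon C9, and its other ring neighbour is the amide carbonyl carbon. The products are `C[C:6]1(C)NC(=O)[C:4]1=[C:1]=O` and methane, `[CH4:9]`.

Set the two drawings side by side. In the product the ring has four members: C6, the nitrogen, the amide carbon and C4. The bond C6-C4 forms, and C6-C1 breaks. C1 now stands outside the ring, bonded to C4 and to its oxygen by double bonds, and C4-C1 rises to a double bond. C4 has given up both of its substituents: C4-H4 breaks and C4-C9 breaks. The two fragments are joined in methane, where C9-H4 forms. That makes two bonds formed and three broken, all around four carbon atoms and one hydrogen.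

What would one expect from this? The forecaster reasoned that shifting a quaternary carbon from a carbonyl carbon to its neighbour should be costly. It reasoned that C4 would have to lose two substituents to take up the newcomer and the new double bond. The forecaster judged the union of a hydrogen and a methyl group from one and the same carbon to be the most demanding part, and it thought that no neighbouring group would offer polar help. The forecaster argued that closing a four-membered ring would add further cost. A very large barrier was therefore expected. For the geometry, the forecaster pictured the hydrogen as closer to C9 than to C4, and it expected the new ring bond to be long still. The forecaster concluded that the methane bond would be further along than the ring bond.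

Now the saddle point itself. The calculation gives C9-H4 at 1.14 Å and C6-C4 at 2.18 Å and C4-H4 at 1.59 Å and C6-C1 at 1.80 Å and C4-C9 at 2.56 Å at the transition state. On the methane bond: the forecast of 1.40 Å for C9-H4 was 0.26 Å too long. On the ring bond: the forecast of 2.15 Å for C6-C4 was 0.03 Å too short, which counts as a hit.

Distances tell only part of it, and bond orders tell how far each bond has changed. A word on terms: by bond order is meant the Wiberg bond order in the IAO basis, by charge the IAO charge, at B3LYP-D3(BJ)/def2-SVP on the data set's geometries. For the methyl group and the hydrogen on C4, the calculation finds that C4-C9 stands at 88% of its change in bond order at the transition state, and C4-H4 stands at 80% of its change in bond order. For the bond that makes methane, C9-H4 stands at 79% of its change in bond order. For the two bonds of the migrating carbon, C6-C1 stands at 41% of its change in bond order, and C6-C4 stands at 26% of its change in bond order. On the two forming bonds: the blind forecast that C9-H4 would be further along than C6-C4 at the transition state holds: at the transition state, C9-H4 is further along than C6-C4. The bond to the future ketene carbon appears as C4-C1 with a bond order of 1.52 at the transition state. As a whole, the calculation finds that the transition state is late.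

Only now the energies, and a convention comes with them: what follows is electronic energy at B3LYP-D3/TZVP in the gas phase wherever nothing else is named, with each barrier counted from the reactant as the data set optimised it on its own. The RGD1 data set reports no path followed from this saddle point at a DFT level; it assigned the saddle point to this reaction with a trained classifier; the energies, at B3LYP-D3/TZVP, are the set's own, and the bond orders and charges are ours, at B3LYP-D3(BJ)/def2-SVP on the set's geometries. The calculation gives a barrier in electronic energy at B3LYP-D3/TZVP in the gas phase (above the reactant as the data set optimised it on its own) that comes to 91.1 kcal/mol. On that height: the blind forecast of 92.0 kcal/mol for the barrier in electronic energy at B3LYP-D3/TZVP in the gas phase (above the reactant as the data set optimised it on its own) was 0.9 kcal/mol too high, which counts as a hit. For the two sides, the calculation gives a reaction energy in electronic energy at B3LYP-D3/TZVP in the gas phase (between the molecules of the two sides, each as the data set optimised it on its own) that comes to 41.2 kcal/mol. For the way back, from the ketene and methane, it gives a reverse barrier of 49.9 kcal/mol in electronic energy at B3LYP-D3/TZVP in the gas phase (above the separate products, each as the data set optimised it on its own).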